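Reading the drawing for what sits on and next to the reacting atoms: `C1CC1[N+:1](=[CH2:9])[O-:5].FC(F)(F)[C:4]#[CH:6]>>FC(F)(F)[C:4]1=[CH:6][O:5][N:1](C2CC2)[CH2:9]1`. N1 carries a cyclopropyl group, a ring of three carbons tied to N1 through one of them. C9 is a plain methylene end with two hydrogens and no substituent. O5 carries nothing beyond its bond to N1. On the other partner, C4 bears the trifluoromethyl group, and C6 is the terminal alkyne carbon with its single hydrogen. The substituted alkyne carbon is therefore C4, and the three fluorines stand on the carbon next to it. The step drawn here, read from left to right, is a 1,3-dipolar cycloaddition of a nitrone to an alkyne.

Now the molecules one by one. The nitrone `[CH2:9]=[N+:1]([O-:5])C1CC1` has the chain C9, N1, O5: a double bond between C9 and N1, a single bond between N1 and O5, a formal plus on N1 and a formal minus on O5. The alkyne `[CH:6]#[C:4]C(F)(F)F` has a triple bond between C4 and C6. The product `FC(F)(F)[C:4]1=[CH:6][O:5][N:1](C2CC2)[CH2:9]1` has a five-membered ring with one carbon-carbon double bond, and it carries no formal charges as drawn. Walking round that ring gives N1, O5, C6, C4, C9 and back to N1.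

Two bonds form. C9-C4 is a new bond, joining the methylene end to the carbon that bears the trifluoromethyl group. O5-C6 is a new bond, joining the oxygen to the carbon that bears the hydrogen. Worth writing down for later: that is the orientation as drawn, with the oxygen on the hydrogen-bearing end of the alkyne. C9-N1 drops to a single bond. C4-C6 drops to a double bond, which stands in the product ring with the trifluoromethyl group on C4 and the hydrogen on C6. The bond between N1 and O5 is drawn single on both sides. The cyclopropyl group stays on N1, which in the product has three single bonds: to O5, to C9 and to the cyclopropyl carbon. At the saddle point the reacting atoms C9, C4, C6, O5 and N1 form a ring of five atoms.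

Counted from the complex of the two partners, the energies are electronic, at B3LYP-D3(BJ)/def2-SVP in the gas phase; how far a bond has come is measured by the share made of its change in Wiberg bond order from end to end of the path. The barrier comes to 10.8 kcal/mol, the reaction energy to -47.2 kcal/mol. The saddle point in numbers: C9-C4 2.18 Å (bond order 0.33) and O5-C6 2.09 Å (bond order 0.33). 30%: so far, on the mean, the two forming bonds have come at the saddle point; over 223 steps of the class, computed alike, the median is 31%, and the middle eight tenths run from 28% to 33%: this step lies inside that span. Up to a reaction energy of -43.3 kcal/mol, their median, these steps make up the more downhill half, with saddle points at a median of 29%; the other half at 32%: in this class the bonds have come less far at the saddle points of the more downhill steps; this step is of the more downhill half. Three classes, computed alike and ordered by their median reaction energies, each with that median and, behind it, the median of how far the bonds have come at its saddle points: this step's own class, 223 steps: -43.3 kcal/mol, 31%; 299 steps of the kind a 1,3-dipolar cycloaddition of a sulfine (a thiocarbonyl oxide) to an alkene: -30.6 kcal/mol, 37%; 508 steps of the kind a [1,5]-sigmatropic hydrogen shift: -3.4 kcal/mol, 49%. Eight of ten or more of the steps of this step's class keep within 3 points of its median; allow for as much on a next step of the class; less far the more downhill that next step is. At the more reliable ωB97M-V/def2-TZVP the median reaction energy for the 1,3-dipolar cycloaddition of a sulfine to an alkene would be about -27 kcal/mol in place of -30.6 kcal/mol.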